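Student: When these two molecules join into a ring, what happens along the way, and how high is the climb?

Start at the reactant end, with both molecules still intact. One is `C[C:5]#[N+:6][O-:9]`. It is a chain of a methyl group, the carbon C5, the nitrogen N6 with a formal positive charge and the oxygen O9 with a formal negative charge, and C5 and N6 are drawn with a triple bond. The other is `CC/[CH:7]=[CH:4]/[N+](=O)[O-]`. Here C7 carries the ethyl group, C4 carries the nitro group, and a double bond joins C7 and C4. The product is `CC[C@@H:7]1[C:5](C)=[N:6][O:9][C@H:4]1[N+](=O)[O-]`, a ring of five atoms as drawn, made of C7, C5, N6, O9 and C4.

Compare the drawings and the list of changes writes itself. C5-C7 forms and O9-C4 forms. C5-N6 drops to a double bond. C7-C4 drops to a single bond. The five reacting atoms make up the ring at the transition state.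

The drawings leave several things open. How high is the barrier? Where on the path does the transition state lie? Do the two new bonds change side by side or one after the other?

Two conventions are needed to read what comes next. For the bonds, charges are IAO charges and bond orders are Wiberg bond orders in the IAO basis. For the energies, barriers are counted from the complex of the two partners; unless something else is named they are given in electronic energy, in the gas phase, at B3LYP-D3(BJ)/def2-SVP.

Now walk along the path and keep your eye on the two gaps that have to close, the one between the two carbons and the one between oxygen and carbon. Close to the start of the stretch, at 4% of the stretch of the path in which the bonds change the electronic energy at B3LYP-D3(BJ)/def2-SVP in the gas phase is 12.6 kcal/mol above the complex of the two partners, with C5-C7 at 2.51 Å (bond order 0.07), O9-C4 at 2.56 Å (0.05).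

Next look for the top of the climb. In the calculation, the transition state lies at 33% of the stretch of the path in which the bonds change. The height there comes out as an 18.7 kcal/mol barrier in electronic energy above the complex of the two partners at B3LYP-D3(BJ)/def2-SVP in the gas phase. On the same geometries a second method gives a 21.0 kcal/mol barrier in electronic energy above the complex of the two partners at ωB97M-V/def2-TZVP//B3LYP-D3(BJ)/def2-SVP in the gas phase.

Beyond the top, look again at the same two contacts, and note for each its length and its bond order. On the product side, at 76% of the stretch of the path in which the bonds change the electronic energy at B3LYP-D3(BJ)/def2-SVP in the gas phase is 6.0 kcal/mol below the complex of the two partners, with C5-C7 at 1.60 Å (bond order 0.90), O9-C4 at 1.86 Å (0.69).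

That leaves your question about the sequence of the two ring-closing bonds, and here the computed path is clear: along the path C5-C7 changes before O9-C4.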